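We start with what is drawn in the reactant, `[CH2:3]=[CH:1][CH2:8][O:6][CH-:9][c:2]1ccccn1`. C9 carries the negative charge and stands between two groups: the pyridine ring, attached through C2, and O6. O6 in turn holds an allyl chain, which runs from C8 through C1 to the terminal C3, with the double bond between C1 and C3. In the product, `[CH2:8]=[CH:1][CH2:3][C@H:9]([O-:6])[c:2]1ccccn1`, the negative charge stands on O6, and C3 is bonded to C9. So C3-C9 forms and C8-O6 breaks, while C1-C8 rises to a double bond and C3-C1 drops to a single bond.

The step drawn here, read from left to right, is a [2,3]-Wittig rearrangement.

How high is the saddle point between these two structures? And when we quote that height, which kind of energy and which zero do we mean? What follows is electronic energy at ωB97M-V/def2-TZVP on geometries from B3LYP-D3(BJ)/def2-SVP in the gas phase wherever nothing else is named, with each barrier counted from the reactant at its lowest located minimum. For this step, the calculation gives a 13.5 kcal/mol barrier in electronic energy above the reactant at its lowest located minimum at ωB97M-V/def2-TZVP//B3LYP-D3(BJ)/def2-SVP in the gas phase.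

Now let us walk through the kinds of energy. Zero-point energy comes next, and the step carries a 12.5 kcal/mol barrier in electronic energy with zero-point energy above the reactant at its lowest located minimum at ωB97M-V/def2-TZVP//B3LYP-D3(BJ)/def2-SVP in the gas phase. Enthalpy brings a 12.3 kcal/mol barrier in enthalpy above the reactant at its lowest located minimum at ωB97M-V/def2-TZVP//B3LYP-D3(BJ)/def2-SVP in the gas phase. With harmonic free energy, we write a 13.0 kcal/mol barrier in free energy (harmonic, 1 atm) above the reactant at its lowest located minimum at ωB97M-V/def2-TZVP//B3LYP-D3(BJ)/def2-SVP in the gas phase. Turning to the other standard state, we have a 13.0 kcal/mol barrier in free energy (harmonic, 1 M) above the reactant at its lowest located minimum at ωB97M-V/def2-TZVP//B3LYP-D3(BJ)/def2-SVP in the gas phase.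

The treatment of low modes after Grimme gives each vibration an entropy between that of a harmonic oscillator and that of a free rotor, closer to the rotor the softer the vibration, and it leaves zero-point energy and enthalpy harmonic. With that treatment, the step has a 12.8 kcal/mol barrier in free energy (low modes after Grimme, 1 atm) above the reactant at its lowest located minimum at ωB97M-V/def2-TZVP//B3LYP-D3(BJ)/def2-SVP in the gas phase. At the other standard state, the same treatment has a 12.8 kcal/mol barrier in free energy (low modes after Grimme, 1 M) above the reactant at its lowest located minimum at ωB97M-V/def2-TZVP//B3LYP-D3(BJ)/def2-SVP in the gas phase.

From where do we count? This is one molecule, so there are no separated partners and no complex to weigh against them. The path has a minimum at its reactant end, and that minimum is a starting point of its own. Here the climb comes out as an 11.6 kcal/mol barrier in electronic energy above the minimum at the reactant end of the path at ωB97M-V/def2-TZVP//B3LYP-D3(BJ)/def2-SVP in the gas phase.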